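The forecaster had the structures, the bonds that change, the level, the medium and the question; it saw no number of the calculation.

The step: `C[C:9](=[CH2:3])[O:7][CH2:4][C:5]#[C:1]c1c(F)c(F)c(F)c(F)c1F>>C[C:9]([CH2:3][C:1](c1c(F)c(F)c(F)c(F)c1F)=[C:5]=[CH2:4])=[O:7]`.

The step drawn here, read from left to right, is a propargyl Claisen-type [3,3]-sigmatropic rearrangement to an allene.

Reading the left side: C3 is a methylene end double-bonded to C9, C9 carries a methyl group and O7, O7 is joined to C4, C4 is joined to C5, and a triple bond links C5 to C1, which bears the pentafluorophenyl ring. On the right, C3-C1 is a new bond and O7-C4 is lost. C9-O7 rises to a double bond and C3-C9 drops to a single bond. C4-C5 rises to a double bond and C5-C1 drops to a double bond, which leaves an allene on C4, C5 and C1 and a ketone at C9. The atoms C3, C9, O7, C4, C5 and C1 run as a chain of six, so joining C3 to C1 closes a ring of six atoms.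

The forecaster reasoned, probably mistakenly, that the pentafluorophenyl ring would accept partial negative character building on C1 as C3 attacks (in the usual picture, attack at C1 pushes electron density towards C5 instead). The ring should also help by conjugating with the emerging allene. It concluded that the barrier should come out somewhat lower than for the same ether without that ring. On the geometry, the forecaster reasoned that the polar O7-C4 bond would loosen sooner than the new C3-C1 bond would form, which should leave the forming bond the longer of the two at the saddle point. The forecaster pictured the saddle point near the middle of the path and concluded that the transition state would be central.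

Now the optimised structures, starting with the new bond. It ends up with a C3-C1 distance of 1.53 Å at the product end of the path, and the saddle point has a C3-C1 distance of 2.16 Å at the transition state.

The forecast of 2.25 Å for C3-C1 came out 0.09 Å too long, which counts as a hit.

The breaking bond starts from an O7-C4 distance of 1.42 Å at the reactant end of the path, and the saddle point has an O7-C4 distance of 1.77 Å at the transition state.

The forecast of 1.95 Å for O7-C4 came out 0.18 Å too long.

Next, the energies. The setting, unless another is named: electronic energy, B3LYP-D3(BJ)/def2-TZVP//B3LYP-D3(BJ)/def2-SVP, the gas phase, with a barrier measured from the reactant at its lowest located minimum. The step as a whole comes with a -22.3 kcal/mol reaction energy at B3LYP-D3(BJ)/def2-TZVP//B3LYP-D3(BJ)/def2-SVP in the gas phase, in electronic energy, between the reactant and the product, each at its lowest located minimum. For the climb to the saddle point, on the geometries optimised at B3LYP-D3(BJ)/def2-SVP, the saddle point's and those of the minima on both sides, the barrier in electronic energy above the reactant at its lowest located minimum in the gas phase comes to 27.0 kcal/mol at B3LYP-D3(BJ)/def2-SVP, 24.4 kcal/mol at B3LYP-D3(BJ)/6-31G(d), 31.5 kcal/mol at M06-2X/6-31G(d), 28.5 kcal/mol at PBE0-D3(BJ)/def2-SVP and 26.8 kcal/mol at B3LYP-D3(BJ)/def2-TZVP.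

The blind forecast of 28.0 kcal/mol for the barrier in electronic energy above the reactant at its lowest located minimum at B3LYP-D3(BJ)/def2-TZVP//B3LYP-D3(BJ)/def2-SVP in the gas phase came out 1.2 kcal/mol too high, which counts as a hit.

What remains is the bonding at the saddle point. By bond order is meant the Wiberg bond order in the IAO basis, by charge the IAO charge, at B3LYP-D3(BJ)/def2-SVP. In the ring, the calculation has C3-C1 with a bond order of 0.36 at the transition state and O7-C4 with a bond order of 0.53. Around them stand C9-O7 with a bond order of 1.33 and C4-C5 with a bond order of 1.37. The ring also holds C3-C9 with a bond order of 1.46 and C5-C1 with a bond order of 2.30.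

How far have the two drawn bonds come? C3-C1 has covered 37% of the way to its product bond order, and O7-C4 has covered 44% of the way to its product bond order. Along the path the bonds change in one stage. On average the two forming and breaking bonds stand at 40% of their change in bond order at the transition state.

The blind forecast that the transition state would be central holds: this is a central transition state.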